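Which bonds have to be made and broken, and between which labelled atoms, in `O=[c:6]1[o:9][c:2](-c2ccccc2)[n:3][n:8]1-c1ccco1>>O=[C:6]=[O:9].c1ccc([C:2]#[N+:3][N-:8]c2ccco2)cc1`?

As drawn, from left to right, this step is a loss of carbon dioxide from a 1,3,4-oxadiazol-2(3H)-one to a nitrile imine.

Two bonds have to be broken, C2-O9 and N8-C6, and both belong to the ring. No new link between two separate atoms is made in this step. What has to be made is multiple bonding at C6-O9 and at C2-N3, two pairs of atoms that are bonded in the reactant.

The reactant is one molecule built on a five-membered ring. Going round that ring, the atoms are C6, O9, C2, N3 and N8, and N8 closes back onto C6. C6 is the carbonyl carbon: it carries an unlabelled exocyclic oxygen and is bonded to O9 and N8 in the ring. O9 is the ring oxygen between C6 and C2. C2 carries a phenyl group and is drawn with a double bond to N3. N3 bears no substituent and is joined to C2 and N8. N8 carries a furyl group, attached through the furan carbon next to the furan oxygen.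

When C2-O9 and N8-C6 break, the ring comes apart into two molecules. C6 leaves with O9 and the carbonyl oxygen, and C6-O9 rises to a double bond, so that C6 now bears two double bonds to oxygen. The other product keeps the chain of C2, N3 and N8, with the nitrogen-nitrogen bond intact. Its new feature is C2-N3, drawn as a triple bond, with a formal positive charge on N3 and a formal negative charge on N8. C2 now bears the phenyl group and N3 alone, and N8 bears the furyl group and N3.

Counted from the reactant at its lowest located minimum; in this class one molecule passes through the saddle point; all at B3LYP-D3(BJ)/def2-SVP, geometries and harmonic frequencies too, as an ideal gas at 298.15 K and 1 atm.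

The Gibbs free energy of activation is the electronic barrier plus the changes in zero-point energy and thermal enthalpy, plus the entropy term, which is minus the temperature times the change in entropy.

The barrier goes from 50.7 kcal/mol in electronic energy to 45.6 kcal/mol in free energy: by -5.1 kcal/mol.

The entropy term alone comes to -2.6 kcal/mol: a single molecule keeps its translation and nearly all its rotation on the way to the saddle point.

83 reactions of the class are counted: their median correction is -5.0 kcal/mol, and four of five run from -5.7 kcal/mol to -4.2 kcal/mol; here it lies inside that range.

For a further reaction of the class: its electronic barrier less 5.0 kcal/mol, margin 0.8 kcal/mol: enough in at least four of five counted reactions.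

Here: 50.7 kcal/mol less 5.0 kcal/mol leaves 45.7 kcal/mol, against 45.6 kcal/mol computed: 0.1 kcal/mol apart, inside the margin. With the geometries unchanged, a better level, ωB97M-V/def2-TZVP, gives this step an electronic barrier of 57.8 kcal/mol.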